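Both far ends of this molecule stay the same on either side of the step: the fluorophenyl ketone, the piperidine ring that carries it, the chain of methylene groups leaving the ring nitrogen, and the benzisothiazole ring system. Here is the whole thing: `O=C(c1ccc(F)cc1)C1CCN(CCC[CH2:3][N:4]([CH3:2])[C:5](=[O:6])[c:7]2c3ccccc3s[n:1]2)CC1`. No bond forms or breaks: this is a rotation around the bond from carbon to nitrogen in a tertiary amide. The moving part is C5-N4, deep in the middle of the molecule. On the nitrogen side, N4 carries the methyl carbon C2 and the chain carbon C3, and that chain runs on to the piperidine nitrogen. On the carbonyl side, C5 carries O6 and the ring carbon C7. C7 belongs to the five-membered ring, where it is bonded to N1 and to a carbon of the fused benzene ring, and N1 is bonded to the ring sulfur. Behind coordinates and energies stands OrbMol v2, a neural network potential. The drawing leaves several things open. Which group on N4 keeps company with O6 at each end? Does N4 keep its shape on the way, or does it fold? Does the C5-N4 bond change at the top of the path? Do the chain and the ring system stand still, or do they go along? How far above the start does the path climb, and do the two ends differ in energy?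

Start with the company O6 keeps. The side of O6 is held by C3 before the turn and by C2 after the turn. The torsion O6-C5-N4-C2 is about 180° before the turn, 60° in the transition state and about 0° after the turn. The torsion angle O6-C5-N4-C3 goes from about -10° before the turn to -64° in the transition state and to about -165° after the turn. Now come the axis and the atoms on it. C5-N4 passes from 1.35 Å through 1.43 Å at the saddle to 1.35 Å. At the saddle point the angle sum at N4 comes to about 330°; it is 360° before the turn and 359° after the turn. At the saddle point both groups on N4 lean toward O6, one on each face of the carbonyl plane. At the transition state C5-O6 reads 1.21 Å; it is 1.22 Å before the turn and 1.22 Å after the turn.

Then look outward, first along the chain and then into the ring system. A turn about N4-C3 comes with the motion. The group joined through C5-C7 turns as well. The twist about C5-C7 (zero when flat) goes from about 45° before the turn to about 5° in the transition state and to about 55° after the turn. C5-C7 is 1.50 Å before the turn, 1.49 Å in the transition structure and 1.50 Å after the turn.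

OrbMol v2 was trained to match ωB97M-V in def2-TZVPD. That leaves the energies of the three points. Energies are gas-phase electronic energy, measured from the starting form. The path from one form to the other passes over a saddle point 17.4 kcal/mol above the start. One starting conformer underlies the barrier. The end minus the start is 0.2 kcal/mol, too little to call one the lower. Only one of the two ways over the top was followed.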